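Start with what hangs on the reacting atoms. In the nitrile sulfide `CCC[C:3]#[N+:1][S-:8]` the propyl chain sits on C3, N1 stands in the middle, and S8 at the other end carries nothing at all. In the alkyne `[CH:5]#[C:9]c1ccncc1` the pyridine ring sits on C9, and C5 at the tip carries a single hydrogen. So each partner brings two different ends, and the two molecules can join in two ways. Both ways start from the same two molecules and both make two new bonds.

On the substituted carbon at carbon path, C3-C9 and S8-C5 form, giving `CCC[c:3]1[n:1][s:8][cH:5][c:9]1-c1ccncc1`, with the pyridine ring on the carbon beside the one holding the propyl chain. On the substituted carbon at sulfur path, C3-C5 and S8-C9 form, giving `CCCc1cc(-c2ccncc2)sn1`, with the pyridine ring on the carbon bonded to sulfur.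

The forecaster pictured the pyridine ring beside the propyl chain if C9 joined C3. It reasoned that the bare S8 would accept the ring freely. The forecaster argued that S8 would act as the nucleophilic end and C3 as the more electrophilic site. It expected C5 to carry the larger coefficient in the orbital accepting electrons, and it mistakenly reasoned that pairing C5 with C3 would give the better orbital match, though such an accepting site is better matched with the nucleophilic end, S8. The forecaster expected that the substituted carbon at sulfur path would have the lower barrier, and it guessed a size for the gap.

Energies are given in electronic energy at ωB97M-V/def2-TZVP//B3LYP-D3(BJ)/def2-SVP in the gas phase, unless something else is named, and a barrier is counted from the separated molecules. On the barriers, the blind forecast that the substituted carbon at sulfur path would have the lower barrier does not hold: the barrier in electronic energy above the separated molecules at ωB97M-V/def2-TZVP//B3LYP-D3(BJ)/def2-SVP in the gas phase on the substituted carbon at sulfur path, 10.9 kcal/mol, is higher than that on the substituted carbon at carbon path, 8.4 kcal/mol. The blind forecast of 2.0 kcal/mol for the gap by which the substituted carbon at sulfur path would lie below the other, both barriers taken in electronic energy above the separated molecules at ωB97M-V/def2-TZVP//B3LYP-D3(BJ)/def2-SVP in the gas phase, came out 4.5 kcal/mol too large.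

In the calculation, the substituted carbon at carbon path is favoured over the substituted carbon at sulfur path, of the paths computed, and the barrier in electronic energy above the separated molecules at ωB97M-V/def2-TZVP//B3LYP-D3(BJ)/def2-SVP in the gas phase of the substituted carbon at carbon path lies 2.5 kcal/mol below that of the substituted carbon at sulfur path.

Now to the transition states themselves. The charges are IAO charges and the bond orders are of Wiberg's kind, in the IAO basis, at B3LYP-D3(BJ)/def2-SVP. Look at the two new bonds on each path. C3-C9 has made 17% of its change in bond order at the transition state of the substituted carbon at carbon path, and S8-C5 has made 25% of its change in bond order. On the other side of the fork, C3-C5 has made 20% of its change in bond order at the transition state of the substituted carbon at sulfur path, and S8-C9 has made 14% of its change in bond order. For the pair, the transition state is early in both paths.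

As for the two products, the reaction energy in electronic energy between the separate, relaxed molecules of the two sides at ωB97M-V/def2-TZVP//B3LYP-D3(BJ)/def2-SVP in the gas phase on the substituted carbon at sulfur path, -85.0 kcal/mol, and that on the substituted carbon at carbon path, -84.9 kcal/mol, are about the same. Then a second look at the two barriers: the barrier in electronic energy above the separated molecules at B3LYP-D3(BJ)/def2-SVP in the gas phase on the substituted carbon at sulfur path, 5.3 kcal/mol, is higher than that on the substituted carbon at carbon path, 4.0 kcal/mol.

How does charge sit at the two transition states? At the atom holding the propyl chain, the charge on C3 at the transition state of the substituted carbon at sulfur path, 0.12 e, and that at the transition state of the substituted carbon at carbon path, 0.14 e, are about the same. The alkyne carbons carry -0.10 e on C9 at the transition state of the substituted carbon at carbon path and -0.19 e on C5. The same two atoms on the other path carry -0.01 e on C9 at the transition state of the substituted carbon at sulfur path and -0.24 e on C5. The sulfur end comes next, and there the charge on S8 at the transition state of the substituted carbon at carbon path, 0.06 e, is more positive than that at the transition state of the substituted carbon at sulfur path, 0.01 e.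

Does the charge on S8 at the transition state go along with the barrier here?

In this pair the lower barrier in electronic energy above the separated molecules at ωB97M-V/def2-TZVP//B3LYP-D3(BJ)/def2-SVP in the gas phase goes with the more positive charge on S8 at the transition state.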